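The reactant `N[CH:8]1CC(C=O)[NH:4][CH2:6]1` is a five-membered ring made of one nitrogen and four carbons. N4 is a secondary amine nitrogen within that ring. On one side it is bonded to C6, a methylene carbon that carries H6; on the other side it is bonded to the ring carbon that bears the aldehyde group. C6 is joined in turn to C8, the ring carbon that carries the primary amino group. In the product `[H]/[C-:6]=[NH+:4]/C(C=O)C[CH2:8]N` the ring is open. C8-C6 breaks, C6-H6 breaks and C8-H6 forms, so the hydrogen ends up on the carbon that has left C6. C6 is drawn with a negative formal charge and one remaining hydrogen, N4 with a positive formal charge, and C6-N4 rises to a double bond. No second molecule takes part. Among the named atoms, C6, H6 and C8 make up a three-membered ring at the transition state, and C6-N4 lies outside it.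

From the structures alone, the forecaster reasoned that the neighbouring groups would give scant help. It reasoned that the amino group on C8 would not steady extra electron density arriving there. The forecaster judged that the aldehyde, placed on the other side of N4, could not spread out the negative charge growing on C6. Only the lone pair on N4 was expected to assist, and the forecaster thought that this would not make up for cleaving a carbon-carbon single bond while a hydrogen passes through a tight three-centre arrangement. A very costly climb was therefore expected. The forecaster reasoned that the charge-separated open chain would lie high above the neutral ring, so the transition state should resemble the product. It reasoned that the carbon-carbon bond would have to stretch before the hydrogen could bridge to C8, and that the hydrogen would then go across in the same continuous motion.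

Two conventions are needed for following the path. For the energies, what follows is electronic energy at B3LYP-D3(BJ)/def2-SVP in the gas phase wherever nothing else is named, with each barrier counted from the minimum at the reactant end of the path. For the bonds, the charges are IAO charges and the bond orders are of Wiberg's kind, in the IAO basis.

The place to look at the start is the ring bond between the two carbons, together with the distance from H6 to C8: 25% into the stretch of the path in which the bonds change, the electronic energy at B3LYP-D3(BJ)/def2-SVP in the gas phase stands at 39.4 kcal/mol above the minimum at the reactant end of the path; C8-H6 is 2.56 Å long (bond order 0.00), C6-H6 is 1.10 Å long (0.95), C8-C6 is 2.33 Å long (0.65). The next question is where the top of the path lies, and the transition state comes at 65% of the stretch of the path in which the bonds change. On the position of that saddle point, the blind forecast that the transition state would be late does not hold: judged by how far the bond changes have come, the transition state is central. The height found there is a 65.8 kcal/mol barrier in electronic energy above the minimum at the reactant end of the path at B3LYP-D3(BJ)/def2-SVP in the gas phase. A single-point energy on the same geometries yields a 76.4 kcal/mol barrier in electronic energy above the minimum at the reactant end of the path at ωB97M-V/def2-TZVP//B3LYP-D3(BJ)/def2-SVP in the gas phase. Concerning the height, the blind forecast of 78.0 kcal/mol for the barrier in electronic energy above the minimum at the reactant end of the path at B3LYP-D3(BJ)/def2-SVP in the gas phase lies 12.2 kcal/mol over the calculated value.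

Which of the bonds goes when? C8-C6 is half changed at 49% of the stretch of the path in which the bonds change, whereas C8-H6 is half changed at 69% of that stretch. The blind forecast that C8-C6 would change before C8-H6 along the path holds: along the path C8-C6 changes before C8-H6. The bond from C6 to the hydrogen is placed likewise: along the path C8-C6 changes before C6-H6. As for the number of stages, the blind forecast that the path would run in one stage holds: the path runs in one stage.

What remains is the state of the open chain at the product end, where the hydrogen's new partner and the gap between the two carbons are the things to inspect: 99% into the stretch of the path in which the bonds change, the electronic energy at B3LYP-D3(BJ)/def2-SVP in the gas phase stands at 54.2 kcal/mol above the minimum at the reactant end of the path; C8-H6 is 1.11 Å long (bond order 0.88), C6-H6 is 1.96 Å long (0.07), C8-C6 is 2.85 Å long (0.04).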